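`O=c1o[cH:9][cH:7][cH:2][c:3]1F.[CH:5]#[CH:4]>>O=C1O[C@H:9]2[CH:7]=[CH:2][C@:3]1(F)[CH:5]=[CH:4]2`

`O=c1o[cH:9][cH:7][cH:2][c:3]1F.c1coc([C:4]#[CH:5])c1>>O=C1O[C@H:9]2[CH:7]=[CH:2][C@:3]1(F)[CH:5]=[C:4]2c1ccco1`

As drawn, from left to right, either reaction is a Diels-Alder reaction of a 2-pyrone with an alkyne.

What stays the same in the hydrogen member and the 2-furyl member is the ring partner, a fluorinated pyrone: a six-membered ring of five carbons and one oxygen, with a carbonyl group on the carbon beside that oxygen. Fluorine sits on C3, the ring carbon on the other side of the carbonyl carbon. From C3 the ring runs through C2 and C7 to C9, which is bonded to the ring oxygen. Those four carbons are the diene, with C3 and C9 as its ends.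

The other partner is an alkyne, with C4 and C5 as its two carbons. In the hydrogen member it is acetylene, with one hydrogen on each carbon. In the 2-furyl member, C4 carries a furan ring in place of that hydrogen, and C5 keeps its hydrogen. This is the one change, and it sits directly on a reacting atom.

In both reactions two bonds form, C3-C5 and C9-C4, and no bond breaks as drawn. C3-C2 and C7-C9 drop to single bonds, C2-C7 rises to a double bond, and the triple bond C5-C4 becomes a double bond. Each product is a bridged bicycle with C3 and C9 as bridgeheads, linked by three bridges of two atoms each: the ring ester, C7 and C2, and C5 and C4. Fluorine stays on C3, and in the 2-furyl member the furan ring stays on C4, beside bridgehead C9.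

Both levels are asked on one set of geometries, optimised at B3LYP-D3(BJ)/def2-SVP; a barrier means, for both members, the height above the separated molecules; two barriers that lie 1.0 kcal/mol or less apart count as too close to call; the numbers compared are electronic energies in the gas phase.

The hydrogen member's barrier stands at 17.4 kcal/mol and the 2-furyl member's at 15.1 kcal/mol at B3LYP-D3(BJ)/def2-SVP; between the two lies a gap of 2.3 kcal/mol, the 2-furyl member being the lower.

At ωB97M-V/def2-TZVP the calculation gives 21.3 kcal/mol for the hydrogen member and 19.6 kcal/mol for the 2-furyl member; the gap is 1.7 kcal/mol, and the lower barrier is the 2-furyl member's.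

The barriers move by +3.9 kcal/mol for the hydrogen member and by +4.5 kcal/mol for the 2-furyl member between B3LYP-D3(BJ)/def2-SVP and ωB97M-V/def2-TZVP; taken as the 2-furyl member's barrier less the hydrogen member's, the gap is -2.3 kcal/mol at B3LYP-D3(BJ)/def2-SVP and -1.7 kcal/mol at ωB97M-V/def2-TZVP, a move of 0.6 kcal/mol.

Among 533 counted pairs that 315 reactions of the class form, the same change of level moves a barrier by 4.6 kcal/mol in the median and a pair's gap by 0.6 kcal/mol, sizes without sign; eight of ten gaps move by 1.4 kcal/mol or less; counted over the 344 pairs whose gap is called at B3LYP-D3(BJ)/def2-SVP: the same order at ωB97M-V/def2-TZVP in 251, the other order in 14, too close to call in 79; this pair is one of those counted.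

Turning to a further pair of the class, the estimate of the gap at ωB97M-V/def2-TZVP is the gap at B3LYP-D3(BJ)/def2-SVP, to within 1.4 kcal/mol in eight cases of ten; the barriers themselves move at least twice as far: 4.6 kcal/mol in the median against 0.6 kcal/mol; these numbers leave aside how near either level comes to the truth.

The gap of this pair moves by 0.6 kcal/mol, which lies within the 1.4 kcal/mol of eight in ten; the pair's order holds: the 2-furyl member has the lower barrier at B3LYP-D3(BJ)/def2-SVP and at ωB97M-V/def2-TZVP.

How often such an estimate holds was counted on some computed cases of the class; for further cases it may hold less often.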